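Begin with the groups on and next to the reacting atoms, and read them off the drawing: `CC(=O)OC[C:1](=[O:6])[N-:3][N+:2]#[C:9]c1ccccc1>>CC(=O)OC[c:1]1[o:6][c:9](-c2ccccc2)[n:2][n:3]1`. As drawn, from left to right, this step is a ring closure of an N-acyl nitrile imine to a 1,3,4-oxadiazole. What sits at C1? It is a carbonyl carbon, double-bonded to O6 and single-bonded to N3, and its third neighbour is a methylene carbon that carries the oxygen of an acetate ester. And at the other end of the molecule? There you find C9, which bears a phenyl group and is triple-bonded to N2. Between these two carbons stands the pair of nitrogens, joined by a single bond, with a formal negative charge on N3 and a formal positive charge on N2. What about the acetate ester and the phenyl group? Their own bonds are drawn the same on both sides of the arrow. Now count along the chain from O6 and you meet C1, N3, N2 and C9. That makes five atoms, and you can see that O6 and C9 are its two ends, with no bond between them in the reactant. Which bonds change? C9-O6 is the new bond. C1-O6 drops to a single bond. N3-C1 rises to a double bond. C9-N2, a triple bond in the reactant, is a double bond in the product. What do you get? The product has a five-membered ring of two carbons, two nitrogens and one oxygen, and both formal charges are gone. In that ring O6 bridges C1 and C9, C1 bears the methylene with its acetate ester, and C9 bears the phenyl group. Geometries from B3LYP-D3(BJ)/def2-SVP; on them electronic energies in the gas phase, barriers from the reactant at its lowest located minimum. 7.1 kcal/mol at B3LYP-D3(BJ)/def2-SVP, 7.0 kcal/mol at B3LYP-D3(BJ)/def2-TZVP: this step's barrier moves by -0.1 kcal/mol between the two. Of its class 97 steps are computed alike: for them that move has a median of -0.2 kcal/mol, and eight of ten lie between -0.9 kcal/mol and -0.1 kcal/mol: this step lies at the upper edge of that span. A small median move, -0.2 kcal/mol: what counts on a next step of this class computed alike is the allowance, 0.7 kcal/mol around the barrier at B3LYP-D3(BJ)/def2-SVP with the median added: it held in eight of ten or more of these steps. On this step itself 7.1 kcal/mol with the median added gives 6.9 kcal/mol, 0.1 kcal/mol from the 7.0 kcal/mol at B3LYP-D3(BJ)/def2-TZVP: within that allowance; taken as it is, the barrier at B3LYP-D3(BJ)/def2-SVP misses that at B3LYP-D3(BJ)/def2-TZVP by 0.1 kcal/mol; this step is one of the 97 steps counted.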